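In `c1cc(/[CH:5]=[CH:6]\[O:1][CH2:9][CH:4]=[CH2:3])ccn1` the enol ether carbon C5 carries a pyridyl ring attached through the ring carbon opposite the nitrogen, and C6 is bonded to O1. O1 is linked through the methylene C9 to the allyl unit that ends in C3. In the product `c1cc([C@@H:5]([CH2:3][CH:4]=[CH2:9])[CH:6]=[O:1])ccn1` C5 bears the pyridyl ring, the formyl group and the allyl chain. The bond C5-C3 forms and O1-C9 breaks. C6-O1 rises to a double bond, as does C9-C4, while C5-C6 drops to a single bond, as does C4-C3. At the saddle point the reacting atoms form a ring of six atoms in a chair shape.

The forecaster reasoned that the cis alkene would put the pyridyl ring in a pseudo-axial place of the chair, which should cost some energy. It reasoned that conjugation with the ring should stabilise the character developing at C5 and should roughly offset that cost. The remote nitrogen was expected to ease the cleavage at oxygen slightly. For the reaction energy, the forecaster argued that the new carbonyl group should outweigh the enol ether double bond. It reasoned that the lost conjugation between ring and double bond should take away part of that release.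

On conventions, what follows is electronic energy at ωB97M-V/def2-TZVP on geometries from B3LYP-D3(BJ)/def2-SVP in the gas phase wherever nothing else is named, with each barrier counted from the reactant at its lowest located minimum. The calculation finds a 31.5 kcal/mol barrier in electronic energy above the reactant at its lowest located minimum at ωB97M-V/def2-TZVP//B3LYP-D3(BJ)/def2-SVP in the gas phase. The blind forecast of 28.0 kcal/mol for the barrier in electronic energy above the reactant at its lowest located minimum at ωB97M-V/def2-TZVP//B3LYP-D3(BJ)/def2-SVP in the gas phase was 3.5 kcal/mol too low. The two sides of the step are separated by a reaction energy of -15.1 kcal/mol in electronic energy between the separate, relaxed molecules of the two sides at ωB97M-V/def2-TZVP//B3LYP-D3(BJ)/def2-SVP in the gas phase. As to that quantity, the blind forecast of -16.0 kcal/mol for the reaction energy in electronic energy between the separate, relaxed molecules of the two sides at ωB97M-V/def2-TZVP//B3LYP-D3(BJ)/def2-SVP in the gas phase was 0.9 kcal/mol too low, which counts as a hit.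

The same saddle point carries other numbers once the kind of energy changes. For the vibrational ground level, going from electronic energy to electronic energy with zero-point energy at B3LYP-D3(BJ)/def2-SVP in the gas phase lowers the barrier, counted from the reactant at its lowest located minimum, by 1.3 kcal/mol. Next, going from electronic energy to enthalpy at B3LYP-D3(BJ)/def2-SVP in the gas phase lowers the barrier, counted from the reactant at its lowest located minimum, by 1.9 kcal/mol, and the result is a 29.6 kcal/mol barrier in enthalpy above the reactant at its lowest located minimum at ωB97M-V/def2-TZVP//B3LYP-D3(BJ)/def2-SVP in the gas phase. With harmonic entropy included, the saddle point stands at a 32.4 kcal/mol barrier in free energy (harmonic, 1 atm) above the reactant at its lowest located minimum at ωB97M-V/def2-TZVP//B3LYP-D3(BJ)/def2-SVP in the gas phase. In the treatment of low modes after Grimme, the entropy of each vibration lies between that of a harmonic oscillator and that of a free rotor, closer to the rotor the softer the vibration, while zero-point energy and enthalpy stay harmonic. This treatment yields a 31.4 kcal/mol barrier in free energy (low modes after Grimme, 1 atm) above the reactant at its lowest located minimum at ωB97M-V/def2-TZVP//B3LYP-D3(BJ)/def2-SVP in the gas phase. With the other standard state, the harmonic value is a 32.4 kcal/mol barrier in free energy (harmonic, 1 M) above the reactant at its lowest located minimum at ωB97M-V/def2-TZVP//B3LYP-D3(BJ)/def2-SVP in the gas phase.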